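What can be read from the drawing, and what has to be checked? Start with the step itself: `CC(=O)O[C:7](/[CH:1]=[N:4]/C)=[C:6](\C)[CH3:5]>>CC(=O)O/[C:7](=[CH:1]/[NH:4]C)[C:6](C)=[CH2:5]`. N4 carries a methyl group and is doubly bonded to C1, which bears one hydrogen. C1 is joined to C7, and C7 carries an acetoxy group through its oxygen. C7 is doubly bonded to C6, and C6 holds two methyl groups, of which C5 is one. H5 is bonded to C5 on the left of the arrow and to N4 on the right.

As drawn, from left to right, this step is a [1,5] sigmatropic shift of hydrogen from a methyl group, cis to the imine carbon and facing the lone pair of nitrogen, to the nitrogen of a 1-azadiene, giving a dienamine.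

Which bonds have to change for that? H5-N4 forms and H5-C5 breaks. C5-C6 rises to a double bond and C6-C7 drops to a single bond. C7-C1 rises to a double bond and C1-N4 drops to a single bond. All of this stands in the two structures; the height of the saddle point does not.

So where does any number come from? The saddle point and the minima on both sides were optimised at B3LYP-D3(BJ)/def2-SVP in the gas phase. B3LYP-D3(BJ)/def2-TZVP and PBE0-D3(BJ)/def2-TZVP are single points on those same geometries. What does a change of basis set alone do to the barrier of this step? What does a change of functional and basis set do? Unless something else is named, an energy here is an electronic energy at B3LYP-D3(BJ)/def2-SVP in the gas phase, and a barrier is counted from the reactant at its lowest located minimum.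

The first question keeps the functional of the geometry's own level and changes the basis set. Going from B3LYP-D3(BJ)/def2-SVP to B3LYP-D3(BJ)/def2-TZVP//B3LYP-D3(BJ)/def2-SVP, in electronic energy in the gas phase, raises the barrier, counted from the reactant at its lowest located minimum, by 1.5 kcal/mol. The second question changes both. Going from B3LYP-D3(BJ)/def2-SVP to PBE0-D3(BJ)/def2-TZVP//B3LYP-D3(BJ)/def2-SVP, in electronic energy in the gas phase, moves the barrier, counted from the reactant at its lowest located minimum, by 0.5 kcal/mol, which counts as about the same.

With the shifts in hand, a sceptic still wants the barriers themselves, each with its level attached. On the geometries optimised at B3LYP-D3(BJ)/def2-SVP, the saddle point's and those of the minima on both sides, the barrier in electronic energy above the reactant at its lowest located minimum in the gas phase comes to 27.1 kcal/mol at B3LYP-D3(BJ)/def2-SVP, 28.6 kcal/mol at B3LYP-D3(BJ)/def2-TZVP and 26.6 kcal/mol at PBE0-D3(BJ)/def2-TZVP.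

A last check concerns the two ends of the step. Where do the separate molecules of the two sides lie relative to each other, taking the levels in the same order? The calculation has a reaction energy in electronic energy between the separate, relaxed molecules of the two sides at B3LYP-D3(BJ)/def2-SVP in the gas phase that comes to 5.0 kcal/mol. Next comes a reaction energy in electronic energy between the separate, relaxed molecules of the two sides at B3LYP-D3(BJ)/def2-TZVP//B3LYP-D3(BJ)/def2-SVP in the gas phase that comes to 4.8 kcal/mol. The remaining single point brings a reaction energy in electronic energy between the separate, relaxed molecules of the two sides at PBE0-D3(BJ)/def2-TZVP//B3LYP-D3(BJ)/def2-SVP in the gas phase that comes to 4.8 kcal/mol.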